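The cyclopropyl member is `C/[CH:8]=[CH:1]/[CH2:6][O:7]/[CH:2]=[CH:4]/C1CC1>>C[C@H:8]([CH:1]=[CH2:6])[C@@H:4](C1CC1)[CH:2]=[O:7]`, and the trifluoromethoxy member is `C/[CH:8]=[CH:1]/[CH2:6][O:7]/[CH:2]=[CH:4]/OC(F)(F)F>>C[C@@H:8]([CH:1]=[CH2:6])[C@H:4](OC(F)(F)F)[CH:2]=[O:7]`.

The two reactions shown share their class: either one, taken from left to right as drawn, is a Claisen-type [3,3]-sigmatropic rearrangement of an allyl vinyl or allyl aryl ether, sulfide or amine.

What stays the same in both reactions is the chain of six labelled atoms C8, C1, C6, O7, C2 and C4. On the left-hand side of each reaction stands an open-chain ether: O7 joins C6, the methylene end of an allyl unit with a methyl group on C8, to C2 of a vinyl unit. The double bonds there are C1-C8 and C4-C2. On the right-hand side stands an aldehyde with C2 as its carbonyl carbon, and C8 carries the methyl group and a vinyl unit ending in C6. The right-hand side has a new carbon-carbon bond, C4-C8, and the ether bond O7-C6 is gone. C2-O7 rises to a double bond, and C6-C1 rises to a double bond. C4-C2 drops to a single bond, and C1-C8 drops to a single bond. The one group changed is the substituent on C4: a cyclopropyl ring bonded through a ring carbon in the cyclopropyl member, and a trifluoromethoxy group bonded through its oxygen in the trifluoromethoxy member. On the left-hand side this group sits on C4, the vinyl carbon at the end of the chain. On the right-hand side it sits on the same atom, at one end of the new bond C4-C8 and next to the carbonyl carbon C2.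

Both reaction energies are defined alike: the difference between the reactant and the product, each at its lowest located minimum, with the left-hand side subtracted; reaction energies are ranked with their signs, the more negative being the lower, and not ranked at 1.0 kcal/mol or less apart; structures are not part of the comparison: reactants and products are those optimised at B3LYP-D3(BJ)/def2-SVP for both levels; neither the kind of energy nor the medium changes: each number is an electronic reaction energy in the gas phase.

At M06-2X/def2-TZVP the cyclopropyl member shows a reaction energy of -12.8 kcal/mol, the trifluoromethoxy member one of -16.0 kcal/mol: a difference of 3.2 kcal/mol, and the trifluoromethoxy member lies lower.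

For the reaction energy at ωB97M-V/def2-TZVP the calculation returns -15.7 kcal/mol for the cyclopropyl member and -19.1 kcal/mol for the trifluoromethoxy member; the difference comes to 3.4 kcal/mol, and the lower value belongs to the trifluoromethoxy member.

Run the trifluoromethoxy member's reaction forwards and the cyclopropyl member's backwards, on paper: the energy of that exchange is the trifluoromethoxy member's reaction energy less the cyclopropyl member's.

The cyclopropyl member's reaction energy shifts by -2.9 kcal/mol between M06-2X/def2-TZVP and ωB97M-V/def2-TZVP; the trifluoromethoxy member's shifts by -3.1 kcal/mol; the difference reads -3.2 kcal/mol at M06-2X/def2-TZVP and -3.4 kcal/mol at ωB97M-V/def2-TZVP and so changes by 0.2 kcal/mol.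

From 1,490 reactions of this class 1,459 pairs were formed and counted: one reaction energy shifts by 2.6 kcal/mol and a pair's difference by 0.3 kcal/mol (median sizes); in eight pairs out of ten the difference changes by 0.5 kcal/mol at most; of 1,037 pairs with a lower member at M06-2X/def2-TZVP, that member is still the lower at ωB97M-V/def2-TZVP in 982, the other one in none, and the call is too close in 55; this pair is part of that count.

Given a further pair from this class, take the difference as it stands at M06-2X/def2-TZVP and use that value at ωB97M-V/def2-TZVP: eight pairs out of ten stay within 0.5 kcal/mol; the ranking is kept in 982 of 1,037 ranked pairs; single reaction energies are shifted at least twice as much, 2.6 kcal/mol against 0.3 kcal/mol in the median; the counts compare one setting with the other and give no verdict on either level.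

Held against that rule, this pair's difference changes by 0.2 kcal/mol, within the rule's 0.5 kcal/mol; the ranking is the same both times: the trifluoromethoxy member lies lower at M06-2X/def2-TZVP and at ωB97M-V/def2-TZVP.

How often such an estimate holds was counted on some computed cases of the class; for further cases it may hold less often.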